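A first look at the structures goes to the sulfur of the five-membered ring: `O=[S:3]1(=O)[CH2:4][C:5](c2ccccc2)=[C:7](c2ncco2)[CH2:2]1>>O=[S:3]=O.c1ccc([C:5](=[CH2:4])[C:7](c2ncco2)=[CH2:2])cc1`. The forecaster reasoned that both carbon-sulfur bonds of the ring would break in one motion, with the sulfur leaving as sulfur dioxide. As drawn, from left to right, this step is a cheletropic loss of sulfur dioxide from a 3-sulfolene to a diene.

The drawing fixes the cast. S3 stands in the ring between the two methylene carbons C4 and C2, and it carries two oxygens. C5 bears the phenyl group, C7 bears the oxazole ring, and these two carbons share the double bond of the ring. C4-S3 and C2-S3 break. C4-C5 and C7-C2 each rise to a double bond, and C5-C7 drops to a single bond, so C4 and C2 end up as the methylene ends of a diene.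

The forecaster argued that the two ring substituents would act mainly through the product side, as they sit on the inner carbons of the diene and away from the breaking bonds. Both should extend conjugation into the forming diene, and that should stabilize the product and, to a smaller degree, the transition state. The barrier should therefore be trimmed somewhat relative to an unsubstituted ring. The forecaster argued that the step would stay electronically uphill, since two strong bonds would be traded for the weaker pi system of the diene plus free sulfur dioxide. The forecaster concluded with a definite figure for the barrier.

For the geometry, the forecaster judged the two breaking bonds chemically similar, since each joins sulfur to a methylene carbon. It reasoned that the oxazole ring would act as a pi acceptor and the phenyl group as a weak donor, and it expected C4-S3 on the phenyl side to be stretched very slightly less than C2-S3. Both bonds should be stretched past their length in the ring. The forecaster pictured a transition state near the middle of the path for an uphill, bond-breaking step with diene character developing.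

The optimised saddle point has a single imaginary frequency of 258i cm-1, and the path has a single stage. On the phenyl side, the calculation has C4-S3 at 1.83 Å at the reactant end of the path and C4-S3 at 2.51 Å at the transition state. The forecast of 2.34 Å for C4-S3 is 0.17 Å shorter than the calculated value. The oxazole side starts from C2-S3 at 1.83 Å at the reactant end of the path and arrives at C2-S3 at 2.15 Å at the transition state. The forecast of 2.40 Å for C2-S3 is 0.25 Å longer than the calculated value. The guess that C4-S3 would be stretched very slightly less than C2-S3 does not hold: C4-S3 is clearly the longer bond at the transition state. Of the stretching of the two breaking bonds in the imaginary mode, C4-S3 makes up 49%.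

The electronic structure of the saddle point comes next. Bond orders are Wiberg bond orders in the IAO basis and charges are IAO charges, at B3LYP-D3(BJ)/def2-SVP. The carbon frame shows a C4-C5 bond order of 1.47 at the transition state, a C7-C2 bond order of 1.28 and a C5-C7 bond order of 1.34. The sulfur S3 carries a charge of 1.93 e on S3 at the reactant end of the path and a charge of 1.51 e on S3 at the transition state. The methylene carbon C4 has a charge of -0.44 e on C4 at the reactant end of the path and a charge of -0.29 e on C4 at the transition state. Its partner C2 has a charge of -0.44 e on C2 at the reactant end of the path and a charge of -0.34 e on C2 at the transition state.

How far have the breaking bonds come? The bond order of C4-S3 at the transition state, 0.25, is smaller than that of C2-S3, 0.44. C4-S3 has made 67% of its change in bond order at the transition state, while C2-S3 has made 41% of its change in bond order. On average the two breaking bonds stand at 54% of their change in bond order. The blind forecast that the transition state would be central holds: the transition state is central.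

The energy of the step remains. Energies are given in electronic energy at ωB97M-V/def2-TZVP//B3LYP-D3(BJ)/def2-SVP in the gas phase, unless something else is named, and a barrier is counted from the minimum at the reactant end of the path. For the step as a whole, the calculation arrives at a reaction energy in electronic energy between the minima at the two ends of the path at ωB97M-V/def2-TZVP//B3LYP-D3(BJ)/def2-SVP in the gas phase that comes to 9.8 kcal/mol. The climb to the saddle point comes out as a 36.4 kcal/mol barrier in electronic energy above the minimum at the reactant end of the path at ωB97M-V/def2-TZVP//B3LYP-D3(BJ)/def2-SVP in the gas phase. The blind forecast of 33.0 kcal/mol for the barrier in electronic energy above the minimum at the reactant end of the path at ωB97M-V/def2-TZVP//B3LYP-D3(BJ)/def2-SVP in the gas phase lies 3.4 kcal/mol under the calculated value.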